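On seeing `CCCC[N:1](C)C.N#C[CH2:7][Br:2]>>CCCC[N+:1](C)(C)[CH2:7]C#N.[Br-:2]`, the forecaster thought that the lone pair of N1 would attack C7. As drawn, from left to right, this step is a Menshutkin reaction (an amine with an alkyl halide). Partner A is `CCCC[N:1](C)C`, which bears N1, and partner B is `N#C[CH2:7][Br:2]`, which bears Br2 and C7. In the drawing, N1 carries three alkyl groups: two methyl groups and a butyl chain. C7 stands between the cyano group and Br2. N1-C7 forms and C7-Br2 breaks, and a charged nitrogen and a free bromide stand on the right-hand side.

The forecaster reasoned that the three alkyl groups would make N1 a fairly strong nucleophile. The two methyl groups should keep its lone pair accessible. The cyano group should activate C7, and bromide should be a good leaving group. The forecaster judged that these two features would pull the transition state toward the centre. The forecaster pictured C7-Br2 stretched well beyond its normal length, with N1-C7 still long. The forecaster thought that the cyano group would lower the barrier. The forecaster reasoned that bringing two molecules together would add an entropic penalty to it.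

Now to what has to be known, one item at a time. Does anything stop between the two sides of the path? Along the path the bonds change in one stage. The saddle point between them has a single imaginary frequency of 420i cm-1. A careful reader next asks what moves in that mode. Of the stretching of the two forming and breaking bonds in the imaginary mode, N1-C7 makes up 55%.

Where, then, do the atoms stand at the saddle point? Take the bond that forms, and begin with its destination. The path closes with an N1-C7 distance of 1.51 Å at the product end of the path. The optimised structure of the transition state carries an N1-C7 distance of 2.26 Å at the transition state. The forecast of 2.10 Å for N1-C7 came out 0.16 Å too short.

What about the bond that breaks? Here the starting point is needed too. The path opens with a C7-Br2 distance of 1.99 Å at the reactant end of the path, and the transition state holds a C7-Br2 distance of 2.38 Å at the transition state. For this stretched bond, the forecast of 2.45 Å for C7-Br2 came out 0.07 Å too long, which counts as a hit.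

Two distances still leave open how the saddle point sits between the two ends, and a common measure is needed for both bonds. The charges are IAO charges and the bond orders are of Wiberg's kind, in the IAO basis, at B3LYP-D3(BJ)/ma-def2-SVP (with p functions on hydrogen). What does that measure say about each bond? The transition state has a bond order of 0.29 for N1-C7 at the transition state and a bond order of 0.53 for C7-Br2. Each of these has to be read against its own two ends. N1-C7 has made 29% of its change in bond order, and C7-Br2 has made 44% of its change in bond order. The two forming and breaking bonds have made 36% of their change in bond order on average. The blind forecast that the transition state would be central does not hold: this is an early transition state.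

Has charge moved by this point, and where to? Each atom has to be compared with itself. For the nitrogen, the path opens with a charge of -0.24 e on N1 at the reactant end of the path, and the transition state brings a charge of -0.12 e on N1 at the transition state. The bromine starts from a charge of -0.08 e on Br2 at the reactant end of the path and arrives at a charge of -0.47 e on Br2 at the transition state. The carbon between them goes from a charge of -0.29 e on C7 at the reactant end of the path to a charge of -0.19 e on C7 at the transition state. Counted by whole molecules, partner A has given up 0.34 e of charge at the transition state, and partner B has taken up 0.34 e of charge at the transition state. Which pair of frontier orbitals lies closer in energy? The gap from the HOMO of partner A to the LUMO of partner B at B3LYP-D3(BJ)/ma-def2-SVP (with p functions on hydrogen), 3.9 eV, is smaller than the gap from the HOMO of partner B to the LUMO of partner A at B3LYP-D3(BJ)/ma-def2-SVP (with p functions on hydrogen), 8.5 eV.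

What remains is the cost of all this, and for that the terms have to be fixed. Energies are given in free energy (harmonic, 1 M) at ωB97M-V/def2-TZVP//B3LYP-D3(BJ)/ma-def2-SVP (with p functions on hydrogen) in a conductor-like polarizable continuum model of acetonitrile, unless something else is named, and a barrier is counted from the separated molecules; the geometries were optimised in that medium too. How is the cost of reaching the saddle point shared between the two partners? The electronic distortion energy of partner B at B3LYP-D3(BJ)/ma-def2-SVP (with p functions on hydrogen) in a conductor-like polarizable continuum model of acetonitrile, 17.8 kcal/mol, is larger than that of partner A, 1.1 kcal/mol. Against that distortion stands an electronic interaction energy of -17.1 kcal/mol between the two distorted partners at the transition state at B3LYP-D3(BJ)/ma-def2-SVP (with p functions on hydrogen) in a conductor-like polarizable continuum model of acetonitrile. And what lies at the far end of the path? The step carries a -13.5 kcal/mol reaction energy in free energy (harmonic, 1 M) between the separate, relaxed molecules of the two sides at ωB97M-V/def2-TZVP//B3LYP-D3(BJ)/ma-def2-SVP (with p functions on hydrogen) in a conductor-like polarizable continuum model of acetonitrile.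

One question is left: how high is the climb itself, and how much does the answer depend on the functional?
The barrier in free energy (harmonic, 1 M) above the separated molecules in a conductor-like polarizable continuum model of acetonitrile, always with the saddle point and the minima on both sides as optimised at B3LYP-D3(BJ)/ma-def2-SVP (with p functions on hydrogen), comes to 12.8 kcal/mol at B3LYP-D3(BJ)/ma-def2-SVP (with p functions on hydrogen), 19.8 kcal/mol at M06-2X/def2-TZVP, 17.0 kcal/mol at PBE0-D3(BJ)/def2-TZVP, 20.9 kcal/mol at ωB97X-D/def2-TZVP and 21.1 kcal/mol at ωB97M-V/def2-TZVP. The blind forecast of 22.0 kcal/mol for the barrier in free energy (harmonic, 1 M) above the separated molecules at ωB97M-V/def2-TZVP//B3LYP-D3(BJ)/ma-def2-SVP (with p functions on hydrogen) in a conductor-like polarizable continuum model of acetonitrile came out 0.9 kcal/mol too high, which counts as a hit.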